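How much of the new ring exists by the time these two molecules reach their transition state? Start from the drawing: `C[C:4]#[N+:5][N-:7]c1ccc([N+](=O)[O-])cc1.CS(=O)(=O)[C:2]#[N:9]>>CS(=O)(=O)[c:2]1[n:7](-c2ccc([N+](=O)[O-])cc2)[n:5][c:4](C)[n:9]1`. As drawn, from left to right, this step is a 1,3-dipolar cycloaddition of a nitrile imine to a cyano group. Partner A is `C[C:4]#[N+:5][N-:7]c1ccc([N+](=O)[O-])cc1`, which bears C4, N5 and N7, and partner B is `CS(=O)(=O)[C:2]#[N:9]`, which bears C2 and N9.

Now read the groups off the structures. C4 carries a methyl group and is triple-bonded to N5, N5 is bonded to N7, and N7 bears the nitro-substituted aryl ring. In the other molecule, C2 carries the methylsulfonyl group and is triple-bonded to N9. Two bonds form, C4-N9 and N7-C2, and the product has a five-membered ring. What becomes of the two triple bonds on the way? How far has each new bond come at the transition state? Which partner gives up electrons, and what does it cost to bend each one into shape?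

Take the lengths to begin with. Where do the two new contacts stand at the saddle point? The optimised structure has lengths of 2.28 Å for C4-N9 and 2.19 Å for N7-C2 at the transition state. For scale, the finished ring has C4-N9 measuring 1.37 Å at the product end of the path and N7-C2 measuring 1.36 Å.

How far has each bond come, then? The bond orders are of Wiberg's kind, in the IAO basis and the charges are IAO charges, at B3LYP-D3(BJ)/def2-SVP. The new contacts carry a bond order of 0.19 for C4-N9 at the transition state and a bond order of 0.24 for N7-C2. The two triple bonds of the drawing carry a bond order of 2.21 for C4-N5 and a bond order of 2.63 for N9-C2. C4-N9 stands at 14% of its change in bond order, and N7-C2 stands at 18% of its change in bond order. At the transition state, N7-C2 and C4-N9 are about equally far along. The calculation assigns the saddle point a synchronicity of 0.88 at the transition state. This is an early transition state. Along the path the bonds change in one stage.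

Which way does charge move? Partner A has given up 0.16 e of charge at the transition state, and partner B has taken up 0.16 e of charge at the transition state. What about the frontier orbitals? The gap from the HOMO of partner B to the LUMO of partner A at B3LYP-D3(BJ)/def2-SVP, 7.2 eV, is larger than the gap from the HOMO of partner A to the LUMO of partner B at B3LYP-D3(BJ)/def2-SVP, 4.6 eV.

Next, the energies. Here the level is ωB97M-V/def2-TZVP//B3LYP-D3(BJ)/def2-SVP in the gas phase, energies are told in electronic energy with zero-point energy and a barrier is measured from the complex of the two partners, save where something else is named. What does bending each partner cost? The electronic distortion energy of partner B at B3LYP-D3(BJ)/def2-SVP in the gas phase, 4.5 kcal/mol, is smaller than that of partner A, 10.1 kcal/mol. Against that cost stands an electronic interaction energy of -21.4 kcal/mol between the two distorted partners at the transition state at B3LYP-D3(BJ)/def2-SVP in the gas phase.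

How high is the climb? The calculation puts it at a 7.0 kcal/mol barrier in electronic energy with zero-point energy above the complex of the two partners at ωB97M-V/def2-TZVP//B3LYP-D3(BJ)/def2-SVP in the gas phase. And where does the step end? The path closes with a reaction energy of -75.4 kcal/mol in electronic energy with zero-point energy between the minima at the two ends of the path at ωB97M-V/def2-TZVP//B3LYP-D3(BJ)/def2-SVP in the gas phase.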